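The frontier orbital energies of the two reactants are the entry point to the step drawn as `COC(=O)[N:6]=[N+:8]=[N-:3].CC(C)O[CH:7]=[CH2:4]>>COC(=O)[N:6]1[N:8]=[N:3][C@@H:7](OC(C)C)[CH2:4]1`. Partner A is `COC(=O)[N:6]=[N+:8]=[N-:3]`, which bears N3, N6 and N8, and partner B is `[CH2:4]=[CH:7]OC(C)C`, which bears C4 and C7. Partner A has the HOMO of partner A at -8.1 eV at B3LYP-D3(BJ)/def2-SVP and the LUMO of partner A at -1.5 eV at B3LYP-D3(BJ)/def2-SVP. Partner B has the HOMO of partner B at -6.1 eV at B3LYP-D3(BJ)/def2-SVP and the LUMO of partner B at 0.8 eV at B3LYP-D3(BJ)/def2-SVP. Which occupied orbital lies closer to the empty orbital of the other molecule? The gap from the HOMO of partner A to the LUMO of partner B at B3LYP-D3(BJ)/def2-SVP, 8.9 eV, is larger than the gap from the HOMO of partner B to the LUMO of partner A at B3LYP-D3(BJ)/def2-SVP, 4.6 eV.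

As drawn, from left to right, this step is a 1,3-dipolar cycloaddition of an azide to an alkene.

The structures set the remaining questions. In partner A, the methoxycarbonyl group sits on N6, and the nitrogen chain runs from N6 through N8 to N3. In partner B, the isopropoxy group sits on C7, and C4 is a methylene end. Two bonds form, N6-C4 and N3-C7, so a five-membered ring closes. N6-N8 drops to a single bond, and C4-C7 drops to a single bond. Do the two new bonds grow in one stage, or does one of them exist alone on the way? How far have they come at the saddle point, and which partner gives up electrons?

The bond orders are of Wiberg's kind, in the IAO basis and the charges are IAO charges, at B3LYP-D3(BJ)/def2-SVP. The optimised saddle point has lengths of 2.11 Å for N6-C4 and 2.19 Å for N3-C7 at the transition state. The path ends with N6-C4 at 1.46 Å at the product end of the path and N3-C7 at 1.49 Å. The bond order of N6-C4 at the transition state, 0.34, and that of N3-C7, 0.33, are about the same, and the two forming bonds have made 35% of their change in bond order on average at the transition state. As for the course of the path, along the path N6-C4 and N3-C7 change together, and the path runs in one stage. Where between reactants and product does this structure lie? This is an early transition state. The flow of electrons at this point is plain: partner B has given up 0.17 e of charge at the transition state, and partner A has taken up 0.17 e of charge at the transition state.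

Energies are the next matter, and here the level is ωB97M-V/def2-TZVP//B3LYP-D3(BJ)/def2-SVP in the gas phase, energies are told in electronic energy and a barrier is measured from the separated molecules, save where something else is named. How high is the climb to the saddle point? The calculation gives a barrier of 23.8 kcal/mol at ωB97M-V/def2-TZVP//B3LYP-D3(BJ)/def2-SVP in the gas phase, in electronic energy, above the separated molecules. What does it cost to bend each partner into shape? The electronic distortion energy of partner A at B3LYP-D3(BJ)/def2-SVP in the gas phase, 25.6 kcal/mol, is larger than that of partner B, 7.7 kcal/mol. The balance of cost and attraction has its own entry: the 25.6 kcal/mol of electronic energy to distort partner A, the 7.7 kcal/mol of electronic energy to distort partner B and the electronic interaction energy of -17.1 kcal/mol between them add up to the barrier of 16.2 kcal/mol in electronic energy above the separated molecules at B3LYP-D3(BJ)/def2-SVP in the gas phase. Where does the step end? Its computed end point is a reaction energy of -29.8 kcal/mol at ωB97M-V/def2-TZVP//B3LYP-D3(BJ)/def2-SVP in the gas phase, in electronic energy, between the separate, relaxed molecules of the two sides.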